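`N#C/[CH:3]=[CH:4]/[CH2:7][B:6](Cl)Cl>>N#C[C@H:3]([CH:4]=[CH2:7])[B:6](Cl)Cl`

`N#CC/[CH:3]=[CH:4]/[CH2:7][B:6](Cl)Cl>>N#CC[C@H:3]([CH:4]=[CH2:7])[B:6](Cl)Cl`

As drawn, from left to right, either reaction is a 1,3-borotropic shift of an allylboron compound.

The single change between the two structures is the group on C3: the cyano member carries a cyano group there, and the cyanomethyl member carries a cyanomethyl group, with a methylene carbon between C3 and the cyano group. Each reactant has a three-carbon chain of C3, C4 and C7, with a double bond between C3 and C4. Boron B6, bearing two chlorines, sits on the methylene carbon C7. In both reactions, B6-C3 forms and B6-C7 breaks. C7-C4 rises to a double bond, and C4-C3 drops to a single bond. So the varied group stands directly on a reacting atom, the carbon that takes up boron. In each product, C3 is a stereocentre holding the boron with its two chlorines, the varied group, a hydrogen and a vinyl group made of C4 and C7.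

The energies in both media rest on the geometries optimised in the gas phase; all barriers here are electronic energies from one level, B3LYP-D3(BJ)/def2-SVP; no lower barrier is named where the two lie within 1.0 kcal/mol; the two barriers have the same kind of zero: the reactant at its lowest located minimum.

In the gas phase, the cyano member has a barrier of 29.0 kcal/mol and the cyanomethyl member one of 24.7 kcal/mol; the gap is 4.3 kcal/mol, and the lower barrier is the cyanomethyl member's.

The cyano member comes to a barrier of 26.8 kcal/mol in a conductor-like polarizable continuum model of acetonitrile, the cyanomethyl member to one of 22.1 kcal/mol: the cyanomethyl member has the lower barrier, by 4.7 kcal/mol.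

The cyano member's barrier moves by -2.2 kcal/mol from the gas phase to the conductor-like model of acetonitrile, the cyanomethyl member's by -2.6 kcal/mol; the cyanomethyl member's barrier less the cyano member's makes a gap of -4.3 kcal/mol before the change and of -4.7 kcal/mol after, a move of 0.4 kcal/mol.

Across 130 counted pairs of 95 reactions in this class, the median size of a barrier's move is 2.6 kcal/mol, that of a gap's move 0.3 kcal/mol; 0.5 kcal/mol or less is the move of eight gaps in ten; 88 of the pairs have a gap that is called in the gas phase: in the conductor-like model of acetonitrile the order is kept in 82 of these, turned round in none and too close to call in 6; this pair is one of those counted.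

With a further pair of the class in view, the gap in the conductor-like model of acetonitrile is usually found within 0.5 kcal/mol of the gap in the gas phase; a single barrier is another matter: its median move, 2.6 kcal/mol, is at least twice the gap's, 0.3 kcal/mol; none of these numbers says how accurate the continuum model is.

With 0.4 kcal/mol, the move of this pair's gap lies within the allowance of 0.5 kcal/mol; the order of the two holds, with the cyanomethyl member the lower in the gas phase as in the conductor-like model of acetonitrile.

How often such an estimate holds was counted on some computed cases of the class; for further cases it may hold less often.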